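Start with the groups on and next to the reacting atoms, as the drawing has them: `CC[C:8](=[O:2])/[C:7](OC(=O)OC)=[C:5](/C)[O:9][SiH3:1]>>CC/[C:8]([O:2][SiH3:1])=[C:7](\OC(=O)OC)[C:5](C)=[O:9]`. The step drawn here, read from left to right, is a 1,5-shift of a silyl group between the two oxygens of a silyl enol ether of a 1,3-dicarbonyl compound.

The reactant `CC[C:8](=[O:2])/[C:7](OC(=O)OC)=[C:5](/C)[O:9][SiH3:1]` is built on a chain of three carbons, C8, C7 and C5, with an oxygen on each end carbon. C8 carries an ethyl group and is the carbon of a ketone, with O2 as its carbonyl oxygen. C5 carries a methyl group and O9, and O9 carries the silyl group: Si1, a silicon with three hydrogens on it. C5 and C7 share the carbon-carbon double bond of the reactant. C7, the middle carbon, bears no hydrogen. It carries a methyl carbonate through a single oxygen, and that oxygen leads to a carbonyl carbon capped by a methoxy group. None of the carbonate's bonds stands among those that change.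

Six bonds do change. At silicon, O9-Si1 breaks and O2-Si1 forms, and the three hydrogens stay on Si1. In the same step, the chain swaps its single and double bonds: O2-C8 drops to a single bond, C8-C7 rises to a double bond, C7-C5 drops to a single bond, and C5-O9 rises to a double bond.

The product `CC/[C:8]([O:2][SiH3:1])=[C:7](\OC(=O)OC)[C:5](C)=[O:9]` has a methyl ketone at C5 and a new carbon-carbon double bond between C8 and C7, with C8 now bearing the silyloxy group beside its ethyl group.

Barriers from the reactant at its lowest located minimum, in electronic energy, in the gas phase, on geometries optimised at B3LYP-D3(BJ)/def2-SVP. This step's barrier is 5.3 kcal/mol at B3LYP-D3(BJ)/def2-SVP and 5.7 kcal/mol at B3LYP-D3(BJ)/def2-TZVP: it moves by +0.4 kcal/mol. Eight of ten of the 100 steps of its class computed alike show a move between +0.2 kcal/mol and +1.4 kcal/mol, with a median of +0.7 kcal/mol: this step lies inside that span. Add the class's median to a barrier at B3LYP-D3(BJ)/def2-SVP: in eight of ten or more of these steps the sum lay within 0.7 kcal/mol of the barrier at B3LYP-D3(BJ)/def2-TZVP; on a next step of the class allow for as much. On this step itself 5.3 kcal/mol with the median added gives 6.0 kcal/mol, 0.3 kcal/mol from the 5.7 kcal/mol at B3LYP-D3(BJ)/def2-TZVP: within that allowance; without the median added the miss is 0.4 kcal/mol; this step is itself among the 100 steps counted.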